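What actually happens, bond by bond, when this amine borane meets this carbonyl compound?

Good question, and the patient way to answer it is to begin at the reactant end of the path, with the structures as drawn, and to leave energies aside for now. Write the reaction out with its reacting atoms labelled: `[BH3-:3][NH3+:7].C[C@H](c1c(F)c(F)c(F)c(F)c1F)[CH:1]=[O:8]>>[BH2:3][NH2:7].C[C@H](c1c(F)c(F)c(F)c(F)c1F)[CH2:1][OH:8]`. As drawn, from left to right, this step is a transfer of two hydrogens from an amine borane to a carbonyl group.

On the left stands `[BH3-:3][NH3+:7]`, a boron joined to a nitrogen. Boron B3 carries three hydrogens and a formal negative charge, and nitrogen N7 carries three hydrogens and a formal positive charge. Among these hydrogens, H3 sits on B3 and H7 sits on N7. The partner is `C[C@@H]([CH:1]=[O:8])c1c(F)c(F)c(F)c(F)c1F`. In that molecule C1 is the carbon of the carbonyl group, doubly bonded to O8 and carrying one hydrogen of its own. The neighbouring stereocentre carries a methyl group and a benzene ring with five fluorine atoms.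

Now compare the two sides of the reaction. H7 leaves N7 and ends on O8, and H3 leaves B3 and ends on C1. So two bonds form, H7-O8 and H3-C1, and two break, H7-N7 and B3-H3, while C1-O8 drops to a single bond. What stays open is how these changes are spread along the path and what energy they take.

The path runs in one stage. We will walk it from the reactant end. Barriers are counted from the complex of the two partners; unless something else is named they are given in electronic energy, in the gas phase, at B3LYP-D3(BJ)/def2-SVP. By bond order is meant the Wiberg bond order in the IAO basis, by charge the IAO charge.

Keep your eye on H7 and H3, the two hydrogens that travel: 1% into the stretch of the path in which the bonds change, the electronic energy at B3LYP-D3(BJ)/def2-SVP in the gas phase stands at 4.8 kcal/mol above the complex of the two partners; H7-O8 is 1.74 Å long (bond order 0.08), H3-C1 is 2.08 Å long (0.06), H7-N7 is 1.04 Å long (0.81), B3-H3 is 1.23 Å long (0.90).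

Where on this stretch does the transition state lie? The transition state comes at 45% of the stretch of the path in which the bonds change. For that point the calculation finds a barrier of 9.7 kcal/mol in electronic energy above the complex of the two partners at B3LYP-D3(BJ)/def2-SVP in the gas phase. Beside it stands a barrier of 13.1 kcal/mol in electronic energy above the complex of the two partners at ωB97M-V/def2-TZVP//B3LYP-D3(BJ)/def2-SVP in the gas phase.

How far have the four bonds come by then, in bond order? The four forming and breaking bonds have made 36% of their change in bond order at the transition state, on average: by that measure (under 40% early, over 60% late) it is early; where it lies on the way, in per cent of the stretch, is another measure.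

Next take the two bonds at H7: do H7-N7 and H7-O8 change one after the other, or as a pair? Along the path H7-O8 and H7-N7 change together.

And H3, which moves from B3 to C1: where do its two bonds stand at the transition state? B3-H3 and H3-C1 are about equally far along at the transition state.

Now return to H7 and H3, this time with O8 and C1 in view: 95% into the stretch of the path in which the bonds change, the electronic energy at B3LYP-D3(BJ)/def2-SVP in the gas phase stands at 11.9 kcal/mol below the complex of the two partners; H7-O8 is 0.97 Å long (bond order 0.79), H3-C1 is 1.11 Å long (0.87), H7-N7 is 1.84 Å long (0.09), B3-H3 is 1.93 Å long (0.07).

Note that the point at 95% of that stretch is not the path's end: its energy stands 7.7 kcal/mol above the minimum at the product end of the path. The calculation gives a reaction energy in electronic energy between the minima at the two ends of the path at B3LYP-D3(BJ)/def2-SVP in the gas phase that comes to -19.6 kcal/mol.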